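`C/[N:2]=[C:6](\c1ccc(-c2cc(F)cc(F)c2)cc1)[N:1]=[N+:5]=[N-:8]`

One new bond has to be made and none has to be broken outright: N2-N8 forms, and in the same step N2-C6 and N1-N5 drop to single bonds and C6-N1 rises to a double bond. The reactant is `C/[N:2]=[C:6](\c1ccc(-c2cc(F)cc(F)c2)cc1)[N:1]=[N+:5]=[N-:8]`. N2 carries a methyl group and is doubly bonded to C6. C6 carries two further substituents: the azide group, attached through N1, and a benzene ring. The azide group is drawn as a chain of cumulated double bonds from N1 through N5 to N8, with a formal positive charge on N5 and a formal negative charge on N8. N2 and N8 are therefore the two ends of one open chain that runs N2, C6, N1, N5, N8. The benzene ring on C6 bears a difluorophenyl group in the para position, and the two fluorine atoms of that group stand meta to the link between the rings. The product is `C[n:2]1[c:6](-c2ccc(-c3cc(F)cc(F)c3)cc2)[n:1][n:5][n:8]1`, an isomer of the reactant, drawn without formal charges: one molecule gives one molecule, and no atom is lost. It is a tetrazole, a five-membered ring of four nitrogen atoms and one carbon atom. The ring runs N2, C6, N1, N5, N8 and back to N2, so all the atoms of the open chain are now ring atoms. The methyl group stays on N2, which is now a ring nitrogen. The benzene ring stays on C6, the one carbon atom of the new ring, so the methyl group and the aryl group stand on neighbouring ring atoms. N1, N5 and N8 carry no substituent in the product. The difluorophenyl group keeps its para position on the benzene ring, and none of the bonds of the two benzene rings is among those that change.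

This reaction's class has a card, which rests on 32 reactions of our own computing; each is, as drawn, an azide-tetrazole ring closure, and has a path that joins its two ends; all of them start from an N-methylbenzimidoyl azide with a group in the para position. A barrier counts from the minimum at the reactant end of the path; all energies are electronic, at ωB97M-V/def2-TZVP//B3LYP-D3(BJ)/def2-SVP in the gas phase. The card's median barrier is 13.8 kcal/mol, and eight of ten of its barriers lie between 13.7 kcal/mol and 13.9 kcal/mol. With each member left out in turn, the median of the others misses its barrier by 0.1 kcal/mol on the mean and comes within two kcal/mol for 100% of them. For this reaction the estimate, the median of the other members, is 13.8 kcal/mol. The barrier from the calculation itself is 13.8 kcal/mol. This barrier lies at the lower edge of the span in which eight of ten of the card's barriers lie. The estimate came out exactly right, to the tenth; the card's mean error is 0.1 kcal/mol. At the saddle point, N2-N8: between 2.19 Å and 2.20 Å in eight of ten of the card's reactions, 2.20 Å by the card's estimate, 2.19 Å in the calculation. Judged by how far the bond changes have come, the transition state is early.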